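At the saddle point of `C=C[C:4](C(=O)OC)=[N+:6]=[N-:8].C1[CH:3]=[CH:2]1>>C=C[C@:4]1(C(=O)OC)[N:6]=[N:8][C@H:2]2C[C@@H:3]12`, the reacting atoms form a ring of five atoms: C4, N6, N8, C2 and C3. Two partners stand on the left. The diazo compound `C=C[C:4](=[N+:6]=[N-:8])C(=O)OC` carries a vinyl group and a methyl ester on C4; C4 is doubly bonded to N6, and N6 is doubly bonded to N8, with a formal plus on N6 and a formal minus on N8. The cyclopropene `[CH:2]1=[CH:3]C1` has C2 and C3 as its two alkene carbons, and a methylene carbon closes its three-membered ring.

Now read across to `C=C[C@:4]1(C(=O)OC)[N:6]=[N:8][C@H:2]2C[C@H:3]21` and look at each end of the diazo unit. At the carbon end, C4-C3 forms. At the nitrogen end, N8-C2 forms. Two bonds form in the same step, and the calculation has a transition state for it in which the ester carbonyl is s-trans to the C4-N6 bond. On the cyclopropene side, C3-C2 drops to a single bond, and the methylene carbon stays bonded to both C2 and C3, so the three-membered ring is still there in the product. On the diazo side, C4-N6 drops to a single bond, and the formal charges of the reactant are gone. Both nitrogens stay in the product, and N6-N8 is drawn there as a double bond. The vinyl group and the ester stay where they were, and C4 ends up holding four different groups: the vinyl group, the ester, N6 and C3.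

What does it cost to reach this saddle point? Each number in a solvent rests on single points at the gas-phase geometries, in electronic energy at B3LYP-D3(BJ)/def2-SVP, and is set against the gas phase; the barrier is counted from the complex of the two partners; up to 0.5 kcal/mol counts as about the same. The calculation gives this step a barrier of 13.8 kcal/mol in the gas phase. The conductor-like model raises the barrier by 0.3 kcal/mol in acetonitrile and raises it by 0.2 kcal/mol in toluene: both count as about the same as in the gas phase. SMD raises the barrier by 0.3 kcal/mol in acetonitrile and raises it by 0.3 kcal/mol in toluene: both count as about the same as in the gas phase. The conductor-like model and SMD lie within 0.5 kcal/mol of each other in the barrier, for each solvent. The charges are IAO charges. The labelled atoms are the diazo carbon C4, the nitrogens N6 and N8, and the alkene carbons C2 and C3 of the cyclopropene; at them C4-C3 and N8-C2 form, C4-N6 and C3-C2 drop to single bonds, and N6-N8 is the bond between the two nitrogens, drawn double on both sides. Signs aside, the labelled atoms bear 0.16 e less charge at the transition state than at the reactant end of the path. Take 100 steps computed alike whose labelled atoms bear over 0.10 e less charge, signs aside, at the transition state: acetonitrile in the conductor-like model lowers the barrier in 31 of them, leaves it about the same in 36 and raises it in 33; this step is among the 36 with about the same barrier; in SMD acetonitrile leaves this step's barrier about the same.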